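`c1ccc([C:5]#[N+:9][N-:4][C:2](c2cccnc2)=[CH2:8])cc1>>c1ccc([C:5]2=[N:9][N:4]=[C:2](c3cccnc3)[CH2:8]2)cc1`

`Clc1ccccc1[C:2](=[CH2:8])[N-:4][N+:9]#[C:5]c1ccccc1>>Clc1ccccc1[C:2]1=[N:4][N:9]=[C:5](c2ccccc2)[CH2:8]1`

The pair shown is made of two reactions of a single class: from left to right as drawn, a 1,5-electrocyclisation of an N-vinyl nitrile imine each time.

Same in both reactions: the left-hand side is an open chain with a phenyl ring on C5, C5 triple-bonded to N9, N9 bonded to N4, N4 bonded to C2, and C2 double-bonded to the methylene end C8. N9 carries a formal positive charge, N4 a formal negative one. The right-hand side of each reaction is an uncharged five-membered ring with two neighbouring nitrogens and one methylene group in it. Its ring atoms are C2, N4, N9, C5 and C8. The right-hand side has a bond that the left-hand side lacks: C5-C8, which closes the ring. No bond is gone outright. Other bonds differ in order as drawn: N4-C2 is single on the left and double on the right, C5-N9 is triple on the left and double on the right, C2-C8 is double on the left and single on the right. The formal charges on N4 and N9 are gone on the right-hand side. The one changed group sits on C2: the 3-pyridyl member has a 3-pyridyl ring there, the 2-chlorophenyl member a 2-chlorophenyl ring. On both sides of each reaction this group is bonded through a ring carbon directly to C2, an atom whose bonds change. In the 3-pyridyl member the ring nitrogen stands one carbon away from that ring carbon; in the 2-chlorophenyl member the chlorine stands on the ring carbon next to it.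

What is compared throughout is the electronic reaction energy at B3LYP-D3(BJ)/def2-SVP; reaction energies are ranked with their signs, the more negative being the lower, and not ranked at 1.0 kcal/mol or less apart; the structures of reactants and products were optimised once, in the gas phase, and both media use them; one definition serves both members: right-hand side less left-hand side, taken between the reactant and the product, each at its lowest located minimum.

The reaction energies in the gas phase are -41.9 kcal/mol (the 3-pyridyl member) and -44.4 kcal/mol (the 2-chlorophenyl member), so that the 2-chlorophenyl member lies 2.5 kcal/mol lower.

The 3-pyridyl member's reaction energy in a conductor-like polarizable continuum model of acetonitrile amounts to -45.1 kcal/mol, the 2-chlorophenyl member's to -46.4 kcal/mol; the 2-chlorophenyl member's reaction energy is the lower of the two, by 1.3 kcal/mol.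

The difference, the 2-chlorophenyl member's reaction energy less the 3-pyridyl member's, is what a formal exchange would cost or give: the 2-chlorophenyl member's reaction forwards together with the 3-pyridyl member's backwards.

The shifts from the gas phase to the conductor-like model of acetonitrile are -3.2 kcal/mol (the 3-pyridyl member) and -2.0 kcal/mol (the 2-chlorophenyl member); that takes the difference from -2.5 kcal/mol to -1.3 kcal/mol: a change of 1.2 kcal/mol.

In this class, where 86 pairs of 59 reactions are counted, 0.5 kcal/mol is the median size of a difference's change, 3.5 kcal/mol that of a reaction energy's shift; in eight pairs out of ten the change is 1.0 kcal/mol or less; a lower member is named in the gas phase in 54 pairs; in the conductor-like model of acetonitrile that member stays lower in 44, gives way in none, and the call is too close in 10; that count includes this pair.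

If a further pair from the class is to be judged, the difference in the gas phase serves as the estimate in the conductor-like model of acetonitrile, to within 1.0 kcal/mol eight times out of ten; the ranking is kept in 44 of 54 ranked pairs; one reaction energy alone shifts by 3.5 kcal/mol in the median, at least double the 0.5 kcal/mol of a difference; whether the continuum model is right in itself, these counts do not say.

This pair: a change of 1.2 kcal/mol in the difference, outside the 1.0 kcal/mol that covers eight pairs in ten; the 2-chlorophenyl member stays the lower member, in the gas phase and in the conductor-like model of acetonitrile.

How often such an estimate holds was counted on some computed cases of the class; for further cases it may hold less often.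

B3LYP-D3(BJ)/def2-SVP puts the gas-phase reaction energies too high: on the same geometries ωB97M-V/def2-TZVP gives -52.4 kcal/mol for the 3-pyridyl member and -53.6 kcal/mol for the 2-chlorophenyl member. In acetonitrile, by the same solvent shifts as above, they become -55.6 kcal/mol for the 3-pyridyl member and -55.6 kcal/mol for the 2-chlorophenyl member, so there the two reaction energies are too close to rank.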